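Which bonds have to be made and broken in `C[N+:4](=[CH2:2])[C-:3](C(F)(F)F)[C:1](CC#N)=[O:5]>>C[N:4]1[CH2:2][O:5][C:1](CC#N)=[C:3]1C(F)(F)F`, and what sits at the reacting atoms on each side?

C2-O5 has to be made, and no pair of atoms bonded on the left-hand side comes apart on the right-hand side. As drawn, from left to right, this step is a ring closure of an acyl azomethine ylide to a 4-oxazoline.

The left-hand molecule is an open chain that carries two formal charges on adjacent atoms: the positive charge stands on N4 and the negative charge on C3. N4 is double-bonded to C2, a methylene end, and also bears a methyl group. C3 bears a trifluoromethyl group and is joined to C1, the carbonyl carbon of a ketone. C1 bears a cyanomethyl group, and O5 is its carbonyl oxygen.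

The right-hand molecule is a neutral five-membered ring that holds one nitrogen, one oxygen and one carbon-carbon double bond. The new C2-O5 bond joins the methylene end to the carbonyl oxygen, and this closes the ring. In the same step, N4-C2 drops to a single bond, C1-O5 drops to a single bond, and C3-C1 rises to a double bond. O5 now stands as the ring oxygen between C2 and C1, with two single bonds. N4 carries no formal charge on this side, and neither does C3, which is now an alkene carbon at one end of the ring's double bond.

Throughout this class one molecule becomes another; the two reaction energies told here are taken between the reactant and the product, each at its lowest located minimum, as the product side's energy less the reactant side's; geometries, harmonic frequencies and energies are all computed at B3LYP-D3(BJ)/def2-SVP in the gas phase; 298.15 K, every species an ideal gas at 1 atm; the entropy term means minus the temperature times the entropy of the product side less that of the reactant side, so lost entropy shows as a plus. This step's reaction energy: -7.8 kcal/mol in electronic energy, -6.8 kcal/mol in free energy; the correction is +1.0 kcal/mol. The entropy term alone comes to +0.2 kcal/mol: as many molecules leave as entered, and what changes is mostly vibration; beside the entropy term stands +0.8 kcal/mol of zero-point energy and thermal enthalpy. Taking every class together, over 17,607 computed steps in which one molecule becomes another, none larger than 26 non-hydrogen atoms, the corrections have +0.1 kcal/mol as their median, and four in five of them lie from -1.6 kcal/mol to +3.1 kcal/mol; for any such step of a class not counted here the rule by the count of molecules lets the electronic reaction energy stand as the estimate; margin 3.0 kcal/mol. In this one class 55 steps are counted: median correction +1.3 kcal/mol, four fifths of them between +0.8 kcal/mol and +1.8 kcal/mol; the step told here stands inside that range. The class's rule gives a further step's reaction energy in free energy as its electronic reaction energy plus 1.3 kcal/mol, and its margin is 0.5 kcal/mol (how far that range reaches from its median: at least four in five of the counted steps stay within that margin); such a margin covers the correction alone and says nothing of how accurate either reaction energy is. Worked on this step, the rule by the count of molecules keeps -7.8 kcal/mol; the calculation has -6.8 kcal/mol; the two lie 1.0 kcal/mol apart, inside the count's margin of 3.0 kcal/mol. The class's rule yields -7.8 kcal/mol plus 1.3 kcal/mol, that is -6.5 kcal/mol, and leaves 0.3 kcal/mol to the computed -6.8 kcal/mol: inside the class's margin of 0.5 kcal/mol; on this step the class's rule is the closer of the two.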